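Read from `COC[C:9]1([N+:4](=[O:3])[O-:7])CCCC[CH2:6]1>>COC[C:9]1=[CH:6]CCCC1.[N:4](=[O:3])[OH:7]`, the bonds to be made and broken are these: H6-O7 forms, while H6-C6 and C9-N4 break. As drawn, from left to right, this step is a five-centre loss of nitrous acid from a nitroalkane. The ring of the reactant holds six carbon atoms. C9 carries the nitro group through N4 and also a methoxymethyl group; C6 stands next to C9 in the ring and bears H6, and O7 is an oxygen of the nitro group. With the loss of H6 and N4, C6-C9 rises to a double bond. Do these changes belong to a single event, or does an intermediate lie between them? The path has a single stage. The starting geometry has H6-C6 measuring 1.10 Å at the reactant end of the path and C9-N4 measuring 1.55 Å. What do these bonds look like at the saddle point? The optimised structure has lengths of 1.30 Å for H6-O7 and 1.33 Å for H6-C6 and 2.27 Å for C9-N4 at the transition state. Throughout, by bond order is meant the Wiberg bond order in the IAO basis, by charge the IAO charge, at B3LYP-D3(BJ)/def2-SVP. How far has each bond come? H6-O7 stands at 50% of its change in bond order at the transition state, and H6-C6 stands at 56% of its change in bond order. C9-N4 stands at 76% of its change in bond order, and on average the three forming and breaking bonds stand at 61% of their change in bond order. The saddle point is late. Among the two breaking bonds, the bond order of H6-C6 at the transition state, 0.44, is larger than that of C9-N4, 0.19. The saddle point also holds C6-C9 with a bond order of 1.38 at the transition state, N4-O7 with a bond order of 1.34 and N4-O3 with a bond order of 1.67. Does the hydrogen travel as a unit between C6 and O7? Along the path H6-C6 and H6-O7 change together. The same saddle point has a single imaginary frequency of 1233i cm-1. H6-O7 makes up 50% of the stretching of the three forming and breaking bonds in the imaginary mode, H6-C6 makes up 50% of the stretching of the three forming and breaking bonds in the imaginary mode, and C9-N4 makes up 0% of the stretching of the three forming and breaking bonds in the imaginary mode. Which way does charge shift on the transferred hydrogen and on the nitrogen? The reactant has 0.15 e on H6 at the reactant end of the path and 0.55 e on N4. The saddle point has 0.29 e on H6 at the transition state and 0.27 e on N4. Now the energy. What follows is electronic energy at ωB97M-V/def2-TZVP on geometries from B3LYP-D3(BJ)/def2-SVP in the gas phase, with each barrier counted from the minimum at the reactant end of the path, wherever nothing else is named. Climbing to the saddle point costs a barrier that comes to 47.2 kcal/mol in electronic energy above the minimum at the reactant end of the path at ωB97M-V/def2-TZVP//B3LYP-D3(BJ)/def2-SVP in the gas phase. The step ends with a 14.9 kcal/mol reaction energy in electronic energy between the minima at the two ends of the path at ωB97M-V/def2-TZVP//B3LYP-D3(BJ)/def2-SVP in the gas phase.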